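Groups on the reacting atoms, straight from the drawing of `CC(C)/[CH:8]=[S+:3]/[O-:6].C/[CH:7]=[CH:2]\c1ccco1>>CC(C)[C@H:8]1[S:3][O:6][C@@H:7](C)[C@H:2]1c1ccco1`: C8 carries an isopropyl group and one hydrogen, C7 a methyl group and one hydrogen, C2 a furan ring and one hydrogen. The step drawn here, read from left to right, is a 1,3-dipolar cycloaddition of a sulfine (a thiocarbonyl oxide) to an alkene. In the sulfine, C8 is double-bonded to S3, and S3 is bonded to O6; S3 is drawn with a positive formal charge and O6 with a negative one. The isopropyl group and O6 stand trans across C8-S3 as drawn. C8, S3 and O6 are the three atoms of that molecule that react. In the alkene, C2 and C7 share the double bond, and the methyl group and the furan ring stand cis across it. The furan ring is joined to C2 through the ring carbon next to its oxygen, and none of its own bonds appears among the changes. Now pair up the ends: C8 meets C2, and O6 meets C7. C8-C2 forms and O6-C7 forms, so two new bonds join the molecules. C8-S3 drops to a single bond, and C2-C7 drops to a single bond. At the saddle point the reacting atoms form a ring of five atoms, and the shape is endo. The product is drawn with no formal charges. Its new five-membered ring runs C8, S3, O6, C7, C2, with S3 now bearing C8 and O6, and O6 bearing S3 and C7. The isopropyl group, the furan ring and the methyl group stand on three neighbouring ring carbons, each drawn as a stereocentre with one hydrogen. The geometries come from B3LYP-D3(BJ)/def2-SVP; the barriers, electronic energies in the gas phase, count from the separated molecules. The barrier of this step: 19.6 kcal/mol at B3LYP/def2-SVP; 6.9 kcal/mol at B3LYP-D3(BJ)/def2-SVP; the move, -12.7 kcal/mol. The class's own record, 423 steps computed alike: a median move of -10.3 kcal/mol, eight of ten from -12.4 kcal/mol to -8.1 kcal/mol: this step lies under the lower end of that span. The barrier at B3LYP/def2-SVP with the class's median added came within 2.2 kcal/mol of the barrier at B3LYP-D3(BJ)/def2-SVP in eight of ten or more of these steps: allow for as much on a next step of the class. On this step itself 19.6 kcal/mol with the median added gives 9.3 kcal/mol, 2.4 kcal/mol from the 6.9 kcal/mol at B3LYP-D3(BJ)/def2-SVP: outside that allowance. A basis as small as def2-SVP describes oxidised sulfur poorly. This step's barrier is better taken from ωB97M-V/def2-TZVP, which on the same geometries gives 18.2 kcal/mol.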